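Start with what sits where. In the nitrile oxide `Cl[C:3]#[N+:8][O-:5]`, the carbon C3 carries a chlorine and is bonded to N8, and N8 carries the oxygen O5. N8 has the formal positive charge and O5 the formal negative one. The two ends of this three-atom unit that can take up new bonds are C3 and O5.

The partner is the six-membered ring `COC(=O)[C:2]1=[CH:6]CCCC1=O`. Its double bond runs between C2 and C6. C2 carries the ester group and is also bonded to the ring ketone carbon. C6 carries one hydrogen and is bonded to a ring methylene. The two ends of the double bond are plainly different: one has no hydrogen, the other has one.

Each end of the three-atom unit has to meet one end of the double bond, and that can happen in two ways. Along the methoxycarbonyl-bearing carbon at oxygen path, C3-C6 forms and O5-C2 forms: `Cl[C:3]#[N+:8][O-:5].COC(=O)[C:2]1=[CH:6]CCCC1=O>>COC(=O)[C@:2]12C(=O)CCC[C@H:6]1[C:3](Cl)=[N:8][O:5]2`. Along the methoxycarbonyl-bearing carbon at carbon path, C3-C2 forms and O5-C6 forms: `Cl[C:3]#[N+:8][O-:5].COC(=O)[C:2]1=[CH:6]CCCC1=O>>COC(=O)[C@@:2]12C(=O)CCC[C@@H:6]1[O:5][N:8]=[C:3]2Cl`. Either way C2-C6 drops to a single bond, C3-N8 drops from a triple to a double bond, and a new five-membered ring is fused to the six-membered one. The names tell the products apart: the carbon with the ester group ends up bonded to O5 in one and to C3 in the other.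

The forecaster reasoned, mistakenly, that the filled orbital of the nitrile oxide would have its weight on C3; in a nitrile oxide the highest filled orbital is largest on the oxygen, here O5. It reasoned that the empty orbital of the ring enone would be largest at C6. From its mistaken premise about C3, the forecaster argued that joining C3 to C6 would give the better orbital match. It thought that C2 would be the harder end to approach, with the ester group and the ketone on it. The forecaster reasoned that the small oxygen end would reach C2 at less cost than the chlorine-bearing C3 would. The forecaster expected that the two arguments would agree, that the methoxycarbonyl-bearing carbon at oxygen path would have the lower barrier, and that the gap between the paths would be clear.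

For the numbers, energies are given in electronic energy at ωB97M-V/def2-TZVP//B3LYP-D3(BJ)/def2-SVP in the gas phase and a barrier is counted from the separated molecules, unless something else is named. The blind forecast that the methoxycarbonyl-bearing carbon at oxygen path would have the lower barrier does not hold: the barrier in electronic energy above the separated molecules at ωB97M-V/def2-TZVP//B3LYP-D3(BJ)/def2-SVP in the gas phase on the methoxycarbonyl-bearing carbon at carbon path, 5.7 kcal/mol, is lower than that on the methoxycarbonyl-bearing carbon at oxygen path, 7.4 kcal/mol. On the gap itself, the blind forecast of 4.0 kcal/mol for the gap by which the methoxycarbonyl-bearing carbon at oxygen path would lie below the other, both barriers taken in electronic energy above the separated molecules at ωB97M-V/def2-TZVP//B3LYP-D3(BJ)/def2-SVP in the gas phase, came out 5.7 kcal/mol too large. Set side by side in the calculation, the barrier in electronic energy above the separated molecules at ωB97M-V/def2-TZVP//B3LYP-D3(BJ)/def2-SVP in the gas phase of the methoxycarbonyl-bearing carbon at oxygen path lies 1.7 kcal/mol above that of the methoxycarbonyl-bearing carbon at carbon path. The methoxycarbonyl-bearing carbon at carbon path is favoured over the methoxycarbonyl-bearing carbon at oxygen path, of the paths computed.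

What do the two transition states look like side by side? Both have the reacting atoms in a ring of five atoms, and both are s-cis at the ester carbonyl on C2. For what follows, the bond orders are of Wiberg's kind, in the IAO basis and the charges are IAO charges, at B3LYP-D3(BJ)/def2-SVP. The transition state is early in both paths. The two paths are about the same in the mean share of their change in bond order that the two forming bonds have made and the charge on C3, all at the transition state.

The paths part on the balance between the two new bonds: the synchronicity at the transition state of the methoxycarbonyl-bearing carbon at carbon path, 0.91, is larger than that at the transition state of the methoxycarbonyl-bearing carbon at oxygen path, 0.69. On the bonds themselves, at the transition state of the methoxycarbonyl-bearing carbon at carbon path, O5-C6 and C3-C2 are about equally far along. O5 differs as well: the charge on O5 at the transition state of the methoxycarbonyl-bearing carbon at carbon path, -0.31 e, is more negative than that at the transition state of the methoxycarbonyl-bearing carbon at oxygen path, -0.27 e. The two alkene carbons carry a charge of -0.14 e on C2 at the transition state of the methoxycarbonyl-bearing carbon at carbon path and a charge of -0.03 e on C6. On the other path they carry a charge of -0.10 e on C2 at the transition state of the methoxycarbonyl-bearing carbon at oxygen path and a charge of -0.09 e on C6.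

At the product end, the reaction energy in electronic energy between the separate, relaxed molecules of the two sides at ωB97M-V/def2-TZVP//B3LYP-D3(BJ)/def2-SVP in the gas phase on the methoxycarbonyl-bearing carbon at carbon path, -56.3 kcal/mol, and that on the methoxycarbonyl-bearing carbon at oxygen path, -56.0 kcal/mol, are about the same. Last comes the level used for the geometries: the barrier in electronic energy above the separated molecules at B3LYP-D3(BJ)/def2-SVP in the gas phase on the methoxycarbonyl-bearing carbon at carbon path, 0.5 kcal/mol, and that on the methoxycarbonyl-bearing carbon at oxygen path, 1.2 kcal/mol, are about the same.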